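`C/[CH:8]=[CH:7]\N.C=[CH:1][N:5](C)C`

C1-C8 forms, N5-C7 forms and N5-C1 breaks in this reaction: `C/[CH:8]=[CH:7]\N.C=[CH:1][N:5](C)C>>C=[CH:1][CH:8](C)[CH:7](N)[N:5](C)C`. The class of this step gathers steps that start from two molecules, drawn from a public data set and recomputed alike, in each of which, as here, a carbon-carbon bond forms, a carbon-nitrogen bond forms, a carbon-nitrogen bond breaks and a carbon-carbon double bond becomes a single bond. Membership goes by the changing bonds and by which of them share an atom, not by what else the molecules bear; the largest member has 10 non-hydrogen atoms. One molecule is an alkene with an amino group on it. Its double bond joins C7 and C8; C7 bears the primary amino group and one hydrogen, C8 bears a methyl group and one hydrogen, and the amino and methyl groups stand on the same side of the double bond. The other molecule is a vinyl amine: C1 carries one hydrogen, a methylene end through its double bond, and N5, and N5 carries two methyl groups besides. The dimethylamino group comes off the vinyl carbon and its nitrogen goes onto the carbon bearing the primary amino group, while the vinyl carbon joins the methyl-bearing carbon. C7-C8 drops to a single bond. At the saddle point, C1, C8, C7 and N5 make up a ring of four atoms. In the product C7 bears two nitrogens, those of the primary amino group and the dimethylamino group, plus one hydrogen, and C8 bears the vinyl group, the methyl group and one hydrogen. Both barriers are electronic energies in the gas phase, counted from the separated molecules, on geometries from B3LYP-D3(BJ)/def2-SVP. This step's barrier is 62.2 kcal/mol at B3LYP/def2-SVP and 53.6 kcal/mol at B3LYP-D3(BJ)/def2-SVP: it moves by -8.6 kcal/mol. The class's own record, 217 steps computed alike: a median move of -7.1 kcal/mol, eight of ten from -9.3 kcal/mol to -5.9 kcal/mol: this step lies inside that span. The rule to carry over to a next step of this class computed alike: barrier at B3LYP/def2-SVP plus the class's median gives the barrier at B3LYP-D3(BJ)/def2-SVP, within 2.2 kcal/mol for eight of ten or more of the steps counted. This step's own two misses: 8.6 kcal/mol with nothing added, 1.5 kcal/mol with the median added (55.1 kcal/mol against 53.6 kcal/mol); the second is within the allowance. The 217 steps counted include this step.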